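Can you take me through what the atoms do in `CC(=O)/[CH:5]=[N+:9](/C)[O-:1].FC[C:7]#[CH:4]>>CC(=O)[C@H:5]1[N:9](C)[O:1][CH:4]=[C:7]1CF`?

Start with the ring of atoms in which the bonds change. It has five atoms: O1, N9 and C5 from one molecule, C4 and C7 from the other. As drawn, from left to right, this step is a 1,3-dipolar cycloaddition of a nitrone to an alkyne.

Read the two partners one at a time. In `CC(=O)/[CH:5]=[N+:9](/C)[O-:1]`, C5 carries a hydrogen and an acetyl group and is double-bonded to N9. N9 carries a methyl group and O1, with the formal plus charge on N9 and the formal minus charge on O1. In `FC[C:7]#[CH:4]`, C4 is the terminal carbon with its hydrogen, C7 is triple-bonded to it, and C7 carries the fluoromethyl group.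

Now look at the product, `CC(=O)[C@H:5]1[N:9](C)[O:1][CH:4]=[C:7]1CF`. New bonds join C5 to C7 and O1 to C4, so two bonds form and a ring closes. That ring holds O1, N9, C5, C7 and C4, the same five atoms. C5-N9 drops to a single bond. C7-C4 drops from a triple to a double bond, with C4 still holding its hydrogen and C7 its fluoromethyl group. The acetyl group stays on C5 and the methyl group stays on N9.

Let us follow the path from the reactant end, and for that you need two conventions. For the energies, unless the sentence names something else, read every energy as electronic energy at B3LYP-D3(BJ)/def2-SVP in the gas phase and every barrier as measured from the complex of the two partners. For the bonds, the bond orders are of Wiberg's kind, in the IAO basis.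

Look at the pairs C5-C7 and O1-C4, the atoms that must bond. The point at 1% of the stretch of the path in which the bonds change has an electronic energy at B3LYP-D3(BJ)/def2-SVP in the gas phase of 6.2 kcal/mol above the complex of the two partners, with 2.68 Å for C5-C7 (bond order 0.05), 2.46 Å for O1-C4 (0.07).

Where does the transition state lie? The transition state lies at 42% of the stretch of the path in which the bonds change. Return to the same two pairs of atoms, C5 with C7 and O1 with C4. The point at 42% of the stretch of the path in which the bonds change has an electronic energy at B3LYP-D3(BJ)/def2-SVP in the gas phase of 15.8 kcal/mol above the complex of the two partners, with 2.20 Å for C5-C7 (bond order 0.31), 2.04 Å for O1-C4 (0.37). In the calculation the climb comes out as a 15.8 kcal/mol barrier above the complex of the two partners, in electronic energy at B3LYP-D3(BJ)/def2-SVP in the gas phase. Beside it stands a 17.2 kcal/mol barrier above the complex of the two partners, in electronic energy at ωB97M-V/def2-TZVP//B3LYP-D3(BJ)/def2-SVP in the gas phase.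

Which of the two forming bonds has come further at this saddle point? At the transition state, O1-C4 and C5-C7 are about equally far along. How far have they come as a pair? At the transition state the two forming bonds stand, on average, at 33% of their change in bond order; under 40% counts as early and over 60% as late, so it is early; the per cent of the stretch measures something else, the place on the way.

And do C5-C7 and O1-C4 change together or one after the other? Along the path C5-C7 and O1-C4 change together. Taking each bond by itself, C5-C7 has made half of its change by 54% of the stretch of the path in which the bonds change, and O1-C4 has made half of its change by 55% of that stretch. The path runs in one stage.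

From the point at 42% of the stretch of the path in which the bonds change, the energy has 55.7 kcal/mol yet to fall to the minimum at the product end of the path. The step has a reaction energy that comes to -39.9 kcal/mol between the minima at the two ends of the path, in electronic energy at B3LYP-D3(BJ)/def2-SVP in the gas phase.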